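`C=C/[CH:9]=[CH:1]\[CH:6]=[CH:8]/[CH2:5]c1ccoc1>>C=C[CH2:9]/[CH:1]=[CH:6]\[CH:8]=[CH:5]\c1ccoc1`

`C=C/[CH:9]=[CH:1]\[CH:6]=[CH:8]/[CH2:5]OC(F)(F)F>>C=C[CH2:9]/[CH:1]=[CH:6]\[CH:8]=[CH:5]\OC(F)(F)F`

As drawn, from left to right, either reaction is a [1,5]-sigmatropic hydrogen shift.

The single change between the two structures is the group on C5, the carbon whose bond to H5 breaks, so the changed group stands directly on a reacting atom. In the 3-furyl member that group is a furan ring, attached through a ring carbon with no bond to the ring oxygen. This ring has five atoms: four carbons and one oxygen. In the trifluoromethoxy member the group is attached through an oxygen, and that oxygen carries a carbon bearing three fluorines.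

Both reactants share the rest: an open carbon chain with a terminal vinyl group on C9, a double bond C1-C9, a double bond C8-C6, and C5 as a saturated carbon holding two hydrogens and the group. In both reactions H5-C5 breaks and H5-C9 forms. C5-C8 rises to a double bond, and so does C6-C1, while C8-C6 and C1-C9 each drop to a single bond. Each product has C9 as a saturated carbon, holding the former H5 and joined to the vinyl group, and a diene running from C1 to C5, with the group on the end carbon C5.

For either member a barrier is the height above the reactant at its lowest located minimum; the kind of energy and the level stay the same throughout: electronic energy, at B3LYP-D3(BJ)/def2-SVP; gaps of 1.0 kcal/mol or less are left uncalled; the energies in both media rest on the geometries optimised in the gas phase.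

The barriers in the gas phase are 36.4 kcal/mol for the 3-furyl member and 36.7 kcal/mol for the trifluoromethoxy member: the two lie 0.3 kcal/mol apart, too close to call.

The 3-furyl member's barrier stands at 37.3 kcal/mol and the trifluoromethoxy member's at 38.4 kcal/mol in a conductor-like polarizable continuum model of acetonitrile: the 3-furyl member has the lower barrier, by 1.1 kcal/mol.

The change from the gas phase to the conductor-like model of acetonitrile moves the 3-furyl member's barrier by +0.9 kcal/mol and the trifluoromethoxy member's by +1.7 kcal/mol; with its sign, as the trifluoromethoxy member's barrier less the 3-furyl member's, the gap reads +0.3 kcal/mol and then +1.1 kcal/mol: a move of 0.8 kcal/mol.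

With 243 pairs of 139 reactions of this class counted, 0.6 kcal/mol is the median size of a barrier's move and 0.1 kcal/mol that of a gap's; eight of ten gaps move by 0.4 kcal/mol or less; the order that is called in the gas phase, in 113 pairs, stands in the conductor-like model of acetonitrile in 105, is turned round in none and is too close to call in 8; this pair is one of those counted.

With a further pair of the class in view, carry the gap over from the gas phase to the conductor-like model of acetonitrile unchanged and allow 0.4 kcal/mol, which covers eight cases of ten; against a gap's 0.1 kcal/mol, a barrier's own median move is 0.6 kcal/mol: twice as much or more; none of these numbers says how accurate the continuum model is.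

This pair's own move of the gap, 0.8 kcal/mol, lies beyond the 0.4 kcal/mol that covers eight cases of ten; the order of the two is too close to call in the gas phase and called in the conductor-like model of acetonitrile, with the 3-furyl member the lower.

How often such an estimate holds was counted on some computed cases of the class; for further cases it may hold less often.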